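`CS[C:8]1=[C:2](C)[C@:1]2(Cl)[C:4](=O)[O:5][C@H:9]1[CH:3]=[CH:7]2`

C1-C4 and C9-O5 are the two bonds that have to break in this reaction, and the drawing shows what else has to change: `CS[C:8]1=[C:2](C)[C@:1]2(Cl)[C:4](=O)[O:5][C@H:9]1[CH:3]=[CH:7]2>>O=[C:4]=[O:5].CS[c:8]1[cH:9][cH:3][cH:7][c:1](Cl)[c:2]1C`. As drawn, from left to right, this step is a retro-Diels-Alder loss of carbon dioxide from the bicyclic adduct of a 2-pyrone and an alkyne. The left side is one molecule, a bicycle with C1 and C9 as its bridgeheads. Three bridges join them. In one, C2 and C8 share a double bond; C2 carries a methyl group and C8 a methylthio group. In the second, C7 and C3 share a double bond, and each carries one hydrogen. The third is an ester bridge: C4 is bonded to C1, carries the carbonyl oxygen and is bonded to O5, and O5 is bonded to C9. Chlorine is on C1, and one hydrogen is on C9. The right side is two molecules. One is carbon dioxide, built from C4, O5 and the carbonyl oxygen. O5-C4 rises to a double bond. The other is a substituted benzene ring, built from the two bridgeheads and the two carbon bridges. In that ring, C1-C7, C1-C2, C3-C9 and C9-C8 gain double-bond character. No pair of atoms that stands apart on the left is bonded on the right. One set of geometries, optimised at B3LYP-D3(BJ)/def2-SVP, serves both levels; reaction energies are differences between the separate, relaxed molecules of the two sides; all energies are electronic energies in the gas phase. This step's reaction energy is -54.7 kcal/mol at B3LYP/def2-SVP and -48.5 kcal/mol at B3LYP-D3(BJ)/def2-SVP, a shift of +6.2 kcal/mol. Over 367 counted steps of this class, the shift has its median at +5.7 kcal/mol; +5.4 kcal/mol to +6.4 kcal/mol holds eight of ten; among those counted, this step lies inside that span. As to a further step of the class, add 5.7 kcal/mol to its reaction energy at B3LYP/def2-SVP to estimate the one at B3LYP-D3(BJ)/def2-SVP, give or take 0.7 kcal/mol (how far the span above reaches from its median); what the margin covers is the shift's spread among the counted steps, not the error of either level. On this step: -54.7 kcal/mol plus 5.7 kcal/mol gives -49.0 kcal/mol; the calculation at B3LYP-D3(BJ)/def2-SVP has -48.5 kcal/mol, a gap of 0.5 kcal/mol, inside the margin.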